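The bonds to make stand in `O=c1o[cH:8][cH:6][cH:1][cH:5]1.CS(=O)(=O)[C:4](C)=[CH2:9]>>CS(=O)(=O)[C@:4]1(C)[C@H:5]2C(=O)O[C@H:8]([CH:6]=[CH:1]2)[CH2:9]1`: C5-C4 forms and C8-C9 forms. Look at where they land. C5 is the ring carbon next to the carbonyl carbon, and C8 is the ring carbon attached to the ring oxygen. On the other molecule, C4 carries the methyl group and the methylsulfonyl group, while C9 is the methylene end. What else has to change? C4-C9 drops to a single bond. In the ring, C5-C1 drops to a single bond, C6-C8 drops to a single bond, and C1-C6 rises to a double bond. As drawn, from left to right, this step is a Diels-Alder reaction of a 2-pyrone with an alkene.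

So you have a saddle point between these two molecules. How high is it? And when you say "the barrier", which number do you mean once the kind of energy changes? Let us walk through them in order. The level is ωB97M-V/def2-TZVP//B3LYP-D3(BJ)/def2-SVP in the gas phase and the energies are given in electronic energy, unless something else is named; a barrier is counted from the separated molecules.

Start with the bare electronic energy, where the calculation gives a barrier of 17.4 kcal/mol in electronic energy above the separated molecules at ωB97M-V/def2-TZVP//B3LYP-D3(BJ)/def2-SVP in the gas phase. Now bring in the zero-point energy. With it you have a barrier of 18.9 kcal/mol in electronic energy with zero-point energy above the separated molecules at ωB97M-V/def2-TZVP//B3LYP-D3(BJ)/def2-SVP in the gas phase. Put as a shift, the barrier, counted from the separated molecules, rises by 1.5 kcal/mol when electronic energy with zero-point energy takes the place of electronic energy at B3LYP-D3(BJ)/def2-SVP in the gas phase.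

What about enthalpy? Here you have a barrier of 18.1 kcal/mol in enthalpy above the separated molecules at ωB97M-V/def2-TZVP//B3LYP-D3(BJ)/def2-SVP in the gas phase. Put the same way, the barrier, counted from the separated molecules, moves by 0.7 kcal/mol, which counts as about the same, when enthalpy takes the place of electronic energy at B3LYP-D3(BJ)/def2-SVP in the gas phase.

Next comes free energy. The harmonic treatment brings you to a barrier of 33.0 kcal/mol in free energy (harmonic, 1 atm) above the separated molecules at ωB97M-V/def2-TZVP//B3LYP-D3(BJ)/def2-SVP in the gas phase. As a shift, the barrier, counted from the separated molecules, rises by 15.6 kcal/mol when free energy (harmonic, 1 atm) takes the place of electronic energy at B3LYP-D3(BJ)/def2-SVP in the gas phase. And if you handle the low modes differently? Your barrier is then a barrier of 33.3 kcal/mol in free energy (low modes after Grimme, 1 atm) above the separated molecules at ωB97M-V/def2-TZVP//B3LYP-D3(BJ)/def2-SVP in the gas phase. Again as a shift, the barrier, counted from the separated molecules, rises by 15.9 kcal/mol when free energy (low modes after Grimme, 1 atm) takes the place of electronic energy at B3LYP-D3(BJ)/def2-SVP in the gas phase.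

A last choice remains. The standard state is the agreed reference concentration at which each dissolved species enters a free energy. Take that reference, and the harmonic treatment gives a barrier of 31.1 kcal/mol in free energy (harmonic, 1 M) above the separated molecules at ωB97M-V/def2-TZVP//B3LYP-D3(BJ)/def2-SVP in the gas phase. The barrier, counted from the separated molecules, rises by 13.7 kcal/mol when free energy (harmonic, 1 M) takes the place of electronic energy at B3LYP-D3(BJ)/def2-SVP in the gas phase. The Grimme treatment of the low modes gives a barrier of 31.4 kcal/mol in free energy (low modes after Grimme, 1 M) above the separated molecules at ωB97M-V/def2-TZVP//B3LYP-D3(BJ)/def2-SVP in the gas phase. The barrier, counted from the separated molecules, rises by 14.0 kcal/mol when free energy (low modes after Grimme, 1 M) takes the place of electronic energy at B3LYP-D3(BJ)/def2-SVP in the gas phase.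

Every one of these numbers belongs to the same saddle point. Where does the step lead?

The path ends with a reaction energy of -21.9 kcal/mol in electronic energy between the minima at the two ends of the path at ωB97M-V/def2-TZVP//B3LYP-D3(BJ)/def2-SVP in the gas phase.

The same path has a reaction energy of -15.8 kcal/mol in electronic energy between the minima at the two ends of the path at B3LYP-D3(BJ)/def2-SVP in the gas phase.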